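`Br/[CH:5]=[CH:3]/[CH:9]=[CH2:7].N#CCOC(=O)[CH:1]=[CH2:8]`

The two reactions differ only in the group on the diene carbon C5: the bromo member starts from `[CH2:7]=[CH:9]/[CH:3]=[CH:5]/Br`, the methyl member from `[CH2:7]=[CH:9]/[CH:3]=[CH:5]/C`, and the partner in both is `[CH2:8]=[CH:1]C(=O)OCC#N`. C5 is itself a reacting atom. The new bond C5-C1 forms there, and C1 is the alkene carbon that bears the ester group. At the other end of the diene, C7-C8 forms between two methylene ends. Along the chain of the diene, C9-C3 rises to a double bond, while C3-C5, C7-C9 and C8-C1 drop to single bonds. Both reactions are followed along the endo path, with the ester carbonyl s-cis to the C8-C1 double bond and the reacting atoms in a ring of six atoms.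

The forecaster reasoned that anything raising the highest occupied orbital of the diene should lower the barrier. It reasoned that the methyl group on C5 would donate electron density and make the diene more nucleophilic. The forecaster judged that the size of the methyl group would cost less than that electronic gain. The forecaster reasoned that bromine would pull density out of the diene at C5. Its lone pairs and its contact with the ester group were expected to recover part of that. Its size should add a small repulsion. The forecaster expected the methyl diene to have the lower barrier and guessed a figure for the gap between the two.

What follows is electronic energy at ωB97M-V/def2-TZVP on geometries from B3LYP-D3(BJ)/def2-SVP in the gas phase wherever nothing else is named, with each barrier counted from the separated molecules. The blind forecast that the methyl member would have the lower barrier holds: the barrier in electronic energy above the separated molecules at ωB97M-V/def2-TZVP//B3LYP-D3(BJ)/def2-SVP in the gas phase for the methyl member, 13.1 kcal/mol, is lower than that for the bromo member, 14.4 kcal/mol. On the gap between the two barriers, the blind forecast of 1.5 kcal/mol for the gap by which the methyl member would lie below the other, both barriers taken in electronic energy above the separated molecules at ωB97M-V/def2-TZVP//B3LYP-D3(BJ)/def2-SVP in the gas phase, came out 0.2 kcal/mol too large, which counts as a hit. Read from one member to the other, the barrier in electronic energy above the separated molecules at ωB97M-V/def2-TZVP//B3LYP-D3(BJ)/def2-SVP in the gas phase of the bromo member lies 1.3 kcal/mol above that of the methyl member.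

For the transition states themselves, bond orders are Wiberg bond orders in the IAO basis and charges are IAO charges, at B3LYP-D3(BJ)/def2-SVP. The group stands on C5. The bond to ask about next is C5-C1, beside its partner C7-C8 at the unsubstituted end of the diene. C7-C8 is further along than C5-C1 at the transition state of the bromo member, and at the transition state of the methyl member, C7-C8 is further along than C5-C1. On the position of the saddle point along the path, the transition state is early in both members. The two members are about the same in the mean share of their change in bond order that the two forming bonds have made, the charge on C7, the charge on C8, the charge on C1 and the synchronicity, all at the transition state. On C5 itself, the atom that carries the varied group, the charge on C5 at the transition state of the methyl member, -0.07 e, is more positive than that at the transition state of the bromo member, -0.18 e.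

The step ends in the six-membered rings `N#CCOC(=O)[C@H]1CCC=C[C@H]1Br` and `C[C@@H]1C=CCC[C@@H]1C(=O)OCC#N`, and for these two closures the reaction energy in electronic energy between the separate, relaxed molecules of the two sides at ωB97M-V/def2-TZVP//B3LYP-D3(BJ)/def2-SVP in the gas phase for the bromo member, -49.0 kcal/mol, is lower than that for the methyl member, -45.2 kcal/mol. Taken at the level of the geometries, the barrier in electronic energy above the separated molecules at B3LYP-D3(BJ)/def2-SVP in the gas phase for the bromo member, 6.5 kcal/mol, is higher than that for the methyl member, 5.3 kcal/mol.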